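I start with the bonds to be made and broken, and I read them from the drawn step: `O=[C:2]=[C:4](Cl)Cl.COCC[C:8]#[CH:5]>>COCC[C:8]1=[CH:5][C:4](Cl)(Cl)[C:2]1=O`. C4-C5 forms. C2-C8 forms. C4-C2 drops to a single bond. C8-C5 is triple on the left and double on the right. Nothing drawn breaks outright. The product carries a ring of four atoms, with both chlorines on one ring carbon and the carbonyl carbon beside it. The methoxyethyl chain stays on C8. The step drawn here, read from left to right, is a [2+2] cycloaddition of a ketene with an alkyne to a cyclobutenone.

Now my questions. How high is the barrier of this step? Which kind of energy do I mean by that word? From where do I count it? One saddle point can carry several numbers, and I take them in turn.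

I fix my convention: unless something else is named, barriers are counted from the separated molecules and given in electronic energy, in the gas phase, at ωB97M-V/def2-TZVP//B3LYP-D3(BJ)/def2-SVP. The calculation places the saddle point at a barrier of 19.5 kcal/mol in electronic energy above the separated molecules at ωB97M-V/def2-TZVP//B3LYP-D3(BJ)/def2-SVP in the gas phase.

Next I add the vibrations. Zero-point energy brings me to a barrier of 19.9 kcal/mol in electronic energy with zero-point energy above the separated molecules at ωB97M-V/def2-TZVP//B3LYP-D3(BJ)/def2-SVP in the gas phase. With enthalpy I stand at a barrier of 19.3 kcal/mol in enthalpy above the separated molecules at ωB97M-V/def2-TZVP//B3LYP-D3(BJ)/def2-SVP in the gas phase. Free energy comes next, and I find a barrier of 32.9 kcal/mol in free energy (harmonic, 1 atm) above the separated molecules at ωB97M-V/def2-TZVP//B3LYP-D3(BJ)/def2-SVP in the gas phase.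

The treatment after Grimme places each vibration's entropy between that of a harmonic oscillator and that of a free rotor, the softer the vibration the closer to the rotor, while zero-point energy and enthalpy stay harmonic. With it I read a barrier of 33.7 kcal/mol in free energy (low modes after Grimme, 1 atm) above the separated molecules at ωB97M-V/def2-TZVP//B3LYP-D3(BJ)/def2-SVP in the gas phase.

The last change is the standard state. For the harmonic case I get a barrier of 31.0 kcal/mol in free energy (harmonic, 1 M) above the separated molecules at ωB97M-V/def2-TZVP//B3LYP-D3(BJ)/def2-SVP in the gas phase. For the Grimme case I get a barrier of 31.8 kcal/mol in free energy (low modes after Grimme, 1 M) above the separated molecules at ωB97M-V/def2-TZVP//B3LYP-D3(BJ)/def2-SVP in the gas phase.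

Now the zero of the count. Everything so far starts from the separated molecules. The two partners also form a complex, the minimum at the reactant end of the path. The saddle point then stands at a barrier of 23.2 kcal/mol in electronic energy above the complex of the two partners at ωB97M-V/def2-TZVP//B3LYP-D3(BJ)/def2-SVP in the gas phase.

How far apart do the two zeros lie at the geometry level itself? Counted from the complex of the two partners the barrier in electronic energy at B3LYP-D3(BJ)/def2-SVP in the gas phase is 6.6 kcal/mol higher than counted from the separated molecules. One caution: in a basis of this size each partner borrows the other's basis functions once the two are close, which lowers the complex and the transition state by a few kcal/mol against the separated molecules (basis-set superposition).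

Where does the step lead? The path shows a reaction energy that comes to -51.2 kcal/mol in electronic energy between the minima at the two ends of the path at B3LYP-D3(BJ)/def2-SVP in the gas phase. The step has a reaction energy that comes to -50.9 kcal/mol in electronic energy between the minima at the two ends of the path at ωB97M-V/def2-TZVP//B3LYP-D3(BJ)/def2-SVP in the gas phase.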